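Let us begin with what sits on the reacting atoms, and write the step on the board as drawn: `C[c:9]1[n:6][n:7][cH:10][n:2][n:11]1.O=C(C(F)(F)F)[CH:4]=[CH2:1]>>C[C@@:9]12[N:6]=[N:7][C@@H:10]([N:2]=[N:11]1)[CH2:1][C@H:4]2C(=O)C(F)(F)F`. On the left we have a six-membered ring with C9 and C10 opposite each other. C9 carries the methyl group and C10 carries a hydrogen. Each of these two carbons has two ring nitrogens next to it: N6 and N11 beside C9, N7 and N2 beside C10. The four nitrogens sit in two pairs, N6 with N7 and N2 with N11. The second molecule is an alkene. C1 is its methylene end, and C4 carries a hydrogen and the trifluoromethyl ketone.

Now we compare the two sides of the arrow. Two bonds form, C9-C4 and C10-C1. The C4-C1 bond drops to a single bond. In the ring, C9-N6, C9-N11, C10-N7 and C10-N2 each drop to a single bond, while N6-N7 and N11-N2 each rise to a double bond. What we get on the right is a bicycle with C9 and C10 at the bridgeheads and three bridges of two atoms each. The methyl group stays on C9, and the ketone stays on C4.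

As drawn, from left to right, this step is a Diels-Alder reaction of an azine with an alkene.

Beside the drawing we note what the forecaster reasoned from the structures alone. The forecaster reasoned that the ring would be a strongly electron-poor partner and would accept electron density from the alkene. It reasoned that the trifluoromethyl ketone would make the alkene electron-poor as well, so the orbital match should be mediocre. From this the forecaster expected a barrier above that of an electron-rich alkene. The forecaster argued that the two new bonds would form out of step, with C10-C1 changing before C9-C4. It reasoned that C1 would be open and would carry the larger orbital coefficient, while C4 would be encumbered by the acyl group. It thought the methyl group on C9 would shield that carbon and would make it a slightly poorer electrophile. The forecaster reasoned that the ring would stabilize charge too poorly for a zwitterionic intermediate, so the path should run in one stage. The forecaster judged that the leading bond would be roughly midway at the transition state, and it concluded that the transition state would be central.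

Now we go to the calculation, and we fix the convention for all that comes: energies are given in electronic energy at B3LYP-D3(BJ)/def2-SVP in the gas phase, unless something else is named, and a barrier is counted from the complex of the two partners. We need one more convention for the two new contacts: the charges are IAO charges and the bond orders are of Wiberg's kind, in the IAO basis.

To follow the path we keep two distances on the board, C9-C4 and C10-C1, each with its bond order. What do these two contacts look like at the first point we stop at? At 49% of the stretch of the path in which the bonds change the electronic energy at B3LYP-D3(BJ)/def2-SVP in the gas phase is 17.8 kcal/mol above the complex of the two partners, with C9-C4 at 2.29 Å (bond order 0.28), C10-C1 at 2.02 Å (0.43). Where on this stretch does the saddle point lie? The transition state lies at 51% of the stretch of the path in which the bonds change. Now the placing of the saddle point by the bond changes themselves: the blind forecast that the transition state would be central does not hold: judged by how far the bond changes have come, the transition state is early.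

How high is that saddle? The calculation gives a barrier of 17.8 kcal/mol in electronic energy above the complex of the two partners at B3LYP-D3(BJ)/def2-SVP in the gas phase. Beside it stands a barrier of 19.9 kcal/mol in electronic energy above the complex of the two partners at ωB97M-V/def2-TZVP//B3LYP-D3(BJ)/def2-SVP in the gas phase. The blind forecast of 20.0 kcal/mol for the barrier in electronic energy above the complex of the two partners at B3LYP-D3(BJ)/def2-SVP in the gas phase came out 2.2 kcal/mol too high.

Turning to the sequence of the two carbon-carbon bonds: the blind forecast that C10-C1 would change before C9-C4 along the path has the numbers leaning its way: they put C10-C1 ahead, though not by enough on every measure for a firm call. And how many stages does the path have? The forecast that the path would run in one stage holds: the path has a single stage.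

We go on past the saddle point to the last point we take, with the same two contacts in view. There the calculation has this geometry and energy: at 96% of the stretch of the path in which the bonds change the electronic energy at B3LYP-D3(BJ)/def2-SVP in the gas phase is 2.9 kcal/mol below the complex of the two partners, with C9-C4 at 1.79 Å (bond order 0.79), C10-C1 at 1.58 Å (0.91). At 96% of that stretch the path is not yet at its end: the energy there lies 6.4 kcal/mol above the minimum at the product end of the path. For the whole step, the calculation has a reaction energy of -9.3 kcal/mol in electronic energy between the minima at the two ends of the path at B3LYP-D3(BJ)/def2-SVP in the gas phase. For steps of this kind the more reliable ωB97M-V/def2-TZVP puts the reaction energy about 6 kcal/mol lower than B3LYP-D3(BJ)/def2-SVP does, which would make it about -15 kcal/mol for this step.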